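`COC(=O)c1ccc([C:6]#[N+:4][CH-:9][C:5](C)=[CH2:3])cc1>>COC(=O)c1ccc([C:6]2=[N:4][CH:9]=[C:5](C)[CH2:3]2)cc1`

`C[C:5](=[CH2:3])[CH-:9][N+:4]#[C:6]c1c(F)c(F)c(F)c(F)c1F>>C[C:5]1=[CH:9][N:4]=[C:6](c2c(F)c(F)c(F)c(F)c2F)[CH2:3]1`

The two reactions drawn here belong to one class: read from left to right, each is a 1,5-electrocyclisation of a C-vinyl nitrile ylide.

The reacting skeleton is the same in the 4-(methoxycarbonyl)phenyl member and the pentafluorophenyl member: a chain of five atoms that runs C6, N4, C9, C5, C3. C6 carries the aryl group and is joined to N4 by a triple bond. N4 bears the formal positive charge, and C9, a carbon with one hydrogen, bears the formal negative charge. C5 carries a methyl group and is joined by a double bond to C3, a methylene end. C6-C3 forms, joining the two ends of the chain, and no bond breaks as drawn. C9-C5 rises to a double bond, and C5-C3 drops to a single bond. The link between C6 and N4 is drawn triple on the left of each arrow and double on the right. The one group that differs is the aryl group on C6, so the varied group sits directly on an atom that gains a bond. In the 4-(methoxycarbonyl)phenyl member it is a benzene ring with a methyl ester group para to C6. In the pentafluorophenyl member it is a benzene ring with fluorine on each of the five remaining ring carbons. The products are neutral five-membered rings made up of C6, N4, C9, C5 and C3, with the aryl group on C6 and the methyl group on C5.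

No structure is optimised anew in the solvent model: the geometries are the gas-phase ones; both members' barriers are counted from the reactant at its lowest located minimum; no lower barrier is named where the two lie within 1.0 kcal/mol; the kind of energy and the level stay the same throughout: electronic energy, at B3LYP-D3(BJ)/def2-SVP. In the gas phase one finds a barrier of 12.6 kcal/mol for the 4-(methoxycarbonyl)phenyl member and of 14.2 kcal/mol for the pentafluorophenyl member; between the two lies a gap of 1.6 kcal/mol, the 4-(methoxycarbonyl)phenyl member being the lower. In a conductor-like polarizable continuum model of toluene the calculation gives 12.7 kcal/mol for the 4-(methoxycarbonyl)phenyl member and 13.7 kcal/mol for the pentafluorophenyl member, a gap of 1.0 kcal/mol: too close to call. From the gas phase to the conductor-like model of toluene the 4-(methoxycarbonyl)phenyl member's barrier moves by +0.1 kcal/mol and the pentafluorophenyl member's by -0.5 kcal/mol; the gap between the two, counted as the pentafluorophenyl member's barrier less the 4-(methoxycarbonyl)phenyl member's, changes from +1.6 kcal/mol to +1.0 kcal/mol, by 0.6 kcal/mol. For the 112 pairs counted in this class, which 98 reactions make up, a gap moves by 0.1 kcal/mol in the median where a barrier moves by 0.1 kcal/mol (sizes alone), and by 0.3 kcal/mol or less in eight pairs of ten; among the 57 pairs with a called gap in the gas phase the order is the same in the conductor-like model of toluene for 53, the other way round for none and too close to call for 4; this pair is one of those counted. Where a further pair of the class comes in, the gap in the conductor-like model of toluene is usually found within 0.3 kcal/mol of the gap in the gas phase; a barrier's own median move, 0.1 kcal/mol, does not exceed a gap's 0.1 kcal/mol; what is counted is what the change of medium does to a pair's gap, not the error of the continuum model. The gap of this pair moves by 0.6 kcal/mol, which lies beyond the 0.3 kcal/mol that covers eight cases of ten; the 4-(methoxycarbonyl)phenyl member has the lower barrier in the gas phase; in the conductor-like model of toluene the two are too close to call.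

How often such an estimate holds was counted on some computed cases of the class; for further cases it may hold less often.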